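`c1ccc([C:6]2=[CH:8][CH:9]=[CH:5]C[CH2:4]2)cc1`

What happens to the hydrogen H4 in this phenyl-bearing ring, and how far does the barrier of the step depend on the way it is calculated?

Start with what sits at the reacting atoms in `c1ccc([C:6]2=[CH:8][CH:9]=[CH:5]C[CH2:4]2)cc1>>c1ccc([C:6]2=[CH:4]C[CH2:5][CH:9]=[CH:8]2)cc1`: C4 is a ring methylene that carries H4, and its neighbour C6 carries the phenyl group. As drawn, from left to right, this step is a [1,5]-sigmatropic hydrogen shift.

Now take the reactant slowly. It is a neutral hydrocarbon built on a six-membered carbon ring, and that ring holds a conjugated diene. Going round from C6, you meet a double bond to C8, a single bond to C9, a double bond to C5, a single bond to a methylene carbon with no label, a single bond to C4, and a single bond back to C6. C8, C9 and C5 each bear one hydrogen. The phenyl group is the only substituent on the ring, and it stands at one end of the diene.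

The unlabelled methylene joins C4 to C5 on one side of the ring, and its bonds stay as drawn. The chain through C6, C8 and C9 joins the same two atoms on the other side, and every change in the carbon framework lies along that chain. The H4-C4 bond breaks and the H4-C5 bond forms. In the same step, C4-C6 rises to a double bond, C6-C8 drops to a single bond, C8-C9 rises to a double bond, and C9-C5 drops to a single bond.

New in the product, an isomer of the reactant, is the diene running across C4, C6, C8 and C9, with the phenyl group on one of its inner carbons, C6; C4 now bears one hydrogen, and C5 is a methylene that bears the former H4.

Both barriers are electronic energies in the gas phase, counted from the reactant at its lowest located minimum, on geometries from B3LYP-D3(BJ)/def2-SVP.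

45.5 kcal/mol at M06-2X/def2-TZVP, 45.1 kcal/mol at ωB97M-V/def2-TZVP: this step's barrier moves by -0.4 kcal/mol between the two.

In its class, 502 steps computed alike, the same change comes to +0.2 kcal/mol in the median and to between -0.4 kcal/mol and +1.0 kcal/mol in eight of ten: this step lies at the lower edge of that span.

Between M06-2X/def2-TZVP and ωB97M-V/def2-TZVP the class's median move is small, +0.2 kcal/mol: on a next step of this class computed alike it is the allowance that counts: 0.8 kcal/mol around the barrier at M06-2X/def2-TZVP with the median added, as in eight of ten or more of these steps.

On this step itself 45.5 kcal/mol with the median added gives 45.7 kcal/mol, 0.6 kcal/mol from the 45.1 kcal/mol at ωB97M-V/def2-TZVP: within that allowance.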